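The forecaster's first thought on seeing the structures would concern one hydrogen. The step as drawn is `C/[C:3](=[CH:4]/[CH3:5])[NH:1][CH:8](N)[NH2:7]>>C/[C:3]([CH:4]=[CH2:5])=[NH+:1]\[CH-:8]N.[NH3:7]`.

In the drawing, H5 leaves C5 and ends on N7, C8-N7 breaks, and N7 departs as ammonia. C5-C4 gains double-bond character, N1-C3 rises to a double bond and C3-C4 drops to a single bond.

How hard should this be? The forecaster judged it a hard step. A methyl carbon-hydrogen bond would have to break, and the forecaster mistakenly saw no acidifying group on C5, which is allylic and so somewhat acidified by the neighbouring double bond. The forecaster also wrongly took the accepting nitrogen to have its lone pair only partly available since that nitrogen is being expelled, though leaving with the bonding pair makes a nitrogen more basic, not less. The forecaster reasoned that a charge-separated product makes the step strongly uphill. The barrier should then stand well above those of ordinary pericyclic hydrogen shifts.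

Where should the saddle point lie? An uphill step should push it toward the product side. The forecaster concluded that the transition state would be late. It expected C8-N7 to be substantially stretched and C5-H5 to be well elongated.

What kind of saddle point joins the two ends? The optimised structure has a single imaginary frequency of 496i cm-1, and the path runs in one stage.

What length does the bond to the leaving nitrogen reach? The path opens with C8-N7 at 1.47 Å at the reactant end of the path and the saddle point has C8-N7 at 1.96 Å at the transition state. The forecast of 2.05 Å for C8-N7 is 0.09 Å longer than the calculated value and counts as a hit.

And the carbon end of the transfer? Here the structures show C5-H5 at 1.10 Å at the reactant end of the path and C5-H5 at 1.67 Å at the transition state. The forecast of 1.48 Å for C5-H5 is 0.19 Å shorter than the calculated value. The nitrogen end of the transfer shows N7-H5 at 1.14 Å, and the path closes with N7-H5 at 1.03 Å at the product end of the path.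

How high is the climb? The level is ωB97M-V/def2-TZVP//B3LYP-D3(BJ)/def2-SVP in the gas phase and the energies are given in electronic energy, unless something else is named; a barrier is counted from the minimum at the reactant end of the path. The whole step costs a reaction energy of 40.1 kcal/mol in electronic energy between the minima at the two ends of the path at ωB97M-V/def2-TZVP//B3LYP-D3(BJ)/def2-SVP in the gas phase. Crossing the saddle point takes a barrier of 62.7 kcal/mol in electronic energy above the minimum at the reactant end of the path at ωB97M-V/def2-TZVP//B3LYP-D3(BJ)/def2-SVP in the gas phase. The blind forecast of 56.0 kcal/mol for the barrier in electronic energy above the minimum at the reactant end of the path at ωB97M-V/def2-TZVP//B3LYP-D3(BJ)/def2-SVP in the gas phase lies 6.7 kcal/mol under the calculated value.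

How far have the bonds come at that point? By bond order is meant the Wiberg bond order in the IAO basis, by charge the IAO charge, at B3LYP-D3(BJ)/def2-SVP. The bond order of C5-H5 at the transition state, 0.25, is smaller than that of C8-N7, 0.46. The carbon skeleton carries a bond order of 1.29 for C8-N1 at the transition state, a bond order of 1.31 for C5-C4 and a bond order of 1.60 for C3-C4.

For the hydrogen in transit, C5-H5 stands at 76% of its change in bond order, and N7-H5 stands at 72% of its change in bond order. Along the path C5-H5 and N7-H5 change together. The bond to the leaving nitrogen has its own figure: C8-N7 stands at 53% of its change in bond order at the transition state, and at the transition state, C8-N7 is less advanced than C5-H5. The three forming and breaking bonds have made 67% of their change in bond order on average at the transition state, at a synchronicity of 0.90 at the transition state.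

What do the atoms of the transfer carry? The path opens with H5 with a charge of 0.12 e at the reactant end of the path and C5 with a charge of -0.39 e. The saddle point has H5 with a charge of 0.25 e at the transition state and C5 with a charge of -0.57 e.

On its place along the path, the blind forecast that the transition state would be late holds: this is a late transition state.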